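Before trusting any barrier, look at what the drawing shows. In `C[CH2:2][C:9](C)(CC[C:1](N)=[O:3])[OH:4]` the carbon C9 carries a methyl group, the hydroxyl group O4-H4, the ethyl group that begins at C2, and a chain of two methylene groups that ends at C1. C1 is the carbon of a primary amide: it bears the amino group and the double bond to O3. In `C[CH2:2][C:1](N)(CC[C:9](C)=[O:4])[OH:3]` the ethyl group stands on C1, the former H4 stands on O3, and C9 is the carbon of a ketone.

What must happen to the bonds? C9-C2 breaks and C2-C1 forms, so the ethyl group changes its carbon. O4-H4 breaks and O3-H4 forms, so the hydrogen changes its oxygen. C9-O4 rises to a double bond, and C1-O3 drops to a single bond. At the saddle point the reacting atoms form a ring of six atoms. That saddle point and the minima on both sides of it were optimised at B3LYP-D3(BJ)/def2-SVP.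

How high is the climb, and how does the answer depend on the level that is asked? A convention has to be fixed before any energy is quoted: what follows is electronic energy at B3LYP-D3(BJ)/def2-SVP in the gas phase wherever nothing else is named, with each barrier counted from the minimum at the reactant end of the path.

With the convention in place, the barrier in electronic energy above the minimum at the reactant end of the path in the gas phase, always with the saddle point and the minima on both sides as optimised at B3LYP-D3(BJ)/def2-SVP, comes to 69.3 kcal/mol at B3LYP-D3(BJ)/def2-SVP, 72.2 kcal/mol at B3LYP/def2-SVP and 76.1 kcal/mol at ωB97M-V/def2-TZVP.

What does the step cost between its two ends? At the geometry's own level the computed answer is a 17.2 kcal/mol reaction energy in electronic energy between the minima at the two ends of the path at B3LYP-D3(BJ)/def2-SVP in the gas phase. A single point gives a 16.9 kcal/mol reaction energy in electronic energy between the minima at the two ends of the path at B3LYP/def2-SVP//B3LYP-D3(BJ)/def2-SVP in the gas phase. The remaining level returns a 15.4 kcal/mol reaction energy in electronic energy between the minima at the two ends of the path at ωB97M-V/def2-TZVP//B3LYP-D3(BJ)/def2-SVP in the gas phase.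

What is the share of the dispersion term in the barrier? In the calculation, at B3LYP-D3(BJ)/def2-SVP, in electronic energy, the D3(BJ) dispersion term lowers the barrier, counted from the minimum at the reactant end of the path, by 2.9 kcal/mol. And what is the shift against the geometry's own level? Here, in electronic energy in the gas phase, the change from B3LYP-D3(BJ)/def2-SVP to ωB97M-V/def2-TZVP//B3LYP-D3(BJ)/def2-SVP raises the barrier, counted from the minimum at the reactant end of the path, by 6.7 kcal/mol.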